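`C/[CH:4]=[CH:5]/[CH:7]=[CH:9]/C#N.C[CH:1]=[O:3]`

Question: what does exchanging the cyano group on C9 of the diene for a chloro group do to the barrier of its ring closure with acetaldehyde, and what differs at the transition state?

Start with the drawn structures. The cyano member is `C/[CH:4]=[CH:5]/[CH:7]=[CH:9]/C#N.C[CH:1]=[O:3]>>C[C@@H:4]1[CH:5]=[CH:7][C@H:9](C#N)[O:3][C@H:1]1C`. The chloro member is `C/[CH:4]=[CH:5]/[CH:7]=[CH:9]/Cl.C[CH:1]=[O:3]>>C[C@H:4]1[CH:5]=[CH:7][C@@H:9](Cl)[O:3][C@@H:1]1C`. In each diene C4 bears a methyl group and C9 bears the group that is varied. In acetaldehyde C1 carries a methyl group and is doubly bonded to O3. Two bonds form, C4-C1 and C9-O3, and the product is a six-membered ring that contains O3. The varied group therefore sits directly on an atom that receives a new bond, the one to oxygen. The reacting atoms form a ring of six atoms at the transition state, and both members are taken in the exo arrangement.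

From the structures alone, the forecaster reasoned that the diene would hand electron density to the carbonyl carbon. It reasoned that positive character would then build at C9, the carbon that bears the varied group. The lone pairs of chlorine were expected to steady such a carbon. The cyano group was expected to pull density out of the diene and to unsettle positive character next to it. The forecaster expected the chloro member to have the lower barrier.

For what comes next, energies are given in electronic energy at ωB97M-V/def2-TZVP//B3LYP-D3(BJ)/def2-SVP in the gas phase, unless something else is named, and a barrier is counted from the separated molecules. On the order of the two members, the blind forecast that the chloro member would have the lower barrier holds: the barrier in electronic energy above the separated molecules at ωB97M-V/def2-TZVP//B3LYP-D3(BJ)/def2-SVP in the gas phase for the cyano member, 32.3 kcal/mol, is higher than that for the chloro member, 28.5 kcal/mol. The blind forecast of 3.0 kcal/mol for the gap by which the chloro member would lie below the other, both barriers taken in electronic energy above the separated molecules at ωB97M-V/def2-TZVP//B3LYP-D3(BJ)/def2-SVP in the gas phase, came out 0.8 kcal/mol too small, which counts as a hit. Going from one member to the other, the barrier in electronic energy above the separated molecules at ωB97M-V/def2-TZVP//B3LYP-D3(BJ)/def2-SVP in the gas phase of the chloro member lies 3.8 kcal/mol below that of the cyano member.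

Now the two transition states. A word on terms: by bond order is meant the Wiberg bond order in the IAO basis, by charge the IAO charge, at B3LYP-D3(BJ)/def2-SVP. The varied group stands on C9. The bond to ask about is C9-O3, and the calculation finds that the share of its change in bond order that C9-O3 has made at the transition state of the chloro member, 34%, is smaller than that at the transition state of the cyano member, 41%. For the atom that bears the group, the charge on C9 at the transition state of the cyano member, -0.03 e, is more negative than that at the transition state of the chloro member, 0.00 e. Away from that position, the two members are about the same in the share of its change in bond order that C4-C1 has made, the charge on C4, the charge on C1 and the charge on O3, all at the transition state. As to the place on the path, the transition state is central in both members.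

Where does the step end? In the computed energies of the products, the reaction energy in electronic energy between the separate, relaxed molecules of the two sides at ωB97M-V/def2-TZVP//B3LYP-D3(BJ)/def2-SVP in the gas phase for the cyano member, -20.8 kcal/mol, is higher than that for the chloro member, -30.4 kcal/mol.

The barriers can also be read at the level of the geometries, where the barrier in electronic energy above the separated molecules at B3LYP-D3(BJ)/def2-SVP in the gas phase for the cyano member, 27.6 kcal/mol, is higher than that for the chloro member, 23.6 kcal/mol.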